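A: Start with the drawing, `N#Cc1ccc([C@@H:5]2[CH:7]=[CH:4][CH2:8][C:2](=O)[O:3]2)cc1`. It is a six-membered lactone. C5 carries the aryl ring with its para cyano group and is bonded to the ring oxygen O3. C8 is a methylene group next to the carbonyl carbon C2.

B: And between them sits the C4-C7 double bond. Which bonds go?

A: C8-C2 breaks and C5-O3 breaks, and carbon dioxide leaves. C8-C4 rises to a double bond, C7-C5 rises to a double bond, C2-O3 rises to a double bond, and C4-C7 drops to a single bond. What remains is an aryl diene.

B: Where is the fork, if the bonds are the same on both routes?

A: In the geometry of the new double bond at C5. The Z-alkene path gives `C=C/C=C\c1ccc(C#N)cc1`, the E-alkene path gives `C=C/C=C/c1ccc(C#N)cc1`.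

B: What would one say from the structures alone?

A: The forecaster pictured both routes as one cyclic extrusion that would differ only in the placing of the aryl group on C5. It reasoned that an aryl group pointing away from the departing fragment would lead to the E-alkene. An aryl group folded toward that fragment was thought to lead to the Z-alkene. The forecaster argued that the folded arrangement would press the aryl group against its neighbours already at the saddle point. It reasoned that the Z diene should be the less comfortable product, and that part of this penalty would be carried back into the barrier. The forecaster judged that the cyano group would act alike on both routes. The forecaster expected that the E-alkene path would have the lower barrier, by a gap of a few units.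

B: Conventions, please.

A: For the energies, the level is ωB97M-V/def2-TZVP//B3LYP-D3(BJ)/def2-SVP in the gas phase and the energies are given in electronic energy, unless something else is named; a barrier is counted from the reactant at its lowest located minimum. On the order of the two routes, the blind forecast that the E-alkene path would have the lower barrier holds: the barrier in electronic energy above the reactant at its lowest located minimum at ωB97M-V/def2-TZVP//B3LYP-D3(BJ)/def2-SVP in the gas phase on the Z-alkene path, 46.1 kcal/mol, is higher than that on the E-alkene path, 39.5 kcal/mol.

B: And the size of the gap?

A: The blind forecast of 3.5 kcal/mol for the gap by which the E-alkene path would lie below the other, both barriers taken in electronic energy above the reactant at its lowest located minimum at ωB97M-V/def2-TZVP//B3LYP-D3(BJ)/def2-SVP in the gas phase, came out 3.1 kcal/mol too small.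

B: Then state the gap itself.

A: In the calculation, the barrier in electronic energy above the reactant at its lowest located minimum at ωB97M-V/def2-TZVP//B3LYP-D3(BJ)/def2-SVP in the gas phase of the E-alkene path lies 6.6 kcal/mol below that of the Z-alkene path. Accordingly, the E-alkene path is favoured over the Z-alkene path, of the paths computed.

B: Now the saddle points. How long are the breaking bonds?

A: One optimised structure has C8-C2 at 1.78 Å and C5-O3 at 2.23 Å at the Z-alkene transition state. The other has C8-C2 at 1.73 Å and C5-O3 at 2.20 Å at the E-alkene transition state.

B: Which breaking bond has come further? Say what the measure is.

A: For that, bond orders are Wiberg bond orders in the IAO basis and charges are IAO charges, at B3LYP-D3(BJ)/def2-SVP. By this measure C5-O3 is further along than C8-C2 at the Z-alkene transition state, and at the E-alkene transition state, C8-C2 is less advanced than C5-O3.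

B: Where along the route do they lie?

A: Computed, the transition state is central in both paths.

B: Do the charges tell the two apart?

A: On the reacting atoms, the two paths are about the same in the charge on C8, the charge on C5, the charge on O3 and the charge on C2, all at the transition state.

B: What does differ in the geometry?

A: Side by side, C8-C2 at the Z-alkene transition state, 1.78 Å, is longer than that bond at the E-alkene transition state, 1.73 Å.

B: And the product sides?

A: For the two dienes with carbon dioxide, the reaction energy in electronic energy between the separate, relaxed molecules of the two sides at ωB97M-V/def2-TZVP//B3LYP-D3(BJ)/def2-SVP in the gas phase on the E-alkene path, -2.3 kcal/mol, is lower than that on the Z-alkene path, 0.1 kcal/mol.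

B: Last point: the barriers at the geometry's own method.

A: There the barrier in electronic energy above the reactant at its lowest located minimum at B3LYP-D3(BJ)/def2-SVP in the gas phase on the E-alkene path, 32.2 kcal/mol, is lower than that on the Z-alkene path, 38.1 kcal/mol.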